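`O=[CH:7][O:5][C:6](O)(O)[CH3:2]`

Let us put the first structure on the board and ask what changes in it. In step 1 C2-C7 forms and C6-C2 and C7-O5 break. The starting molecule is `CC(O)(O)OC=O`, and with the labels written in it reads `O[C:6](O)([O:5][CH:7]=[O:1])[CH3:2]`. We read the drawing atom by atom. C6 is a carbon with four single bonds: two to hydroxyl groups, one to the methyl carbon C2 and one to the oxygen O5. O5 carries the formyl carbon C7 on its other side, and C7 is doubly bonded to O1.

Now the product side. There the methyl carbon C2 sits on C7 and not on C6, and O5 belongs to C6 alone. C6-O5 rises to a double bond. What this leaves us with is two molecules. One is `[O:5]=[C:6](O)O`, carbonic acid, which keeps C6, O5 and the two hydroxyl groups. Its companion is `[CH3:2][CH:7]=[O:1]`, acetaldehyde, where the formyl carbon C7 bears the methyl group.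

Between these two drawings we have one further picture, the saddle point. The reacting atoms C2, C7, O5 and C6 form a ring of four atoms there. How far has each of the three bonds come in that picture? A word on our measures: the bond orders are of Wiberg's kind, in the IAO basis and the charges are IAO charges, at B3LYP-D3(BJ)/def2-SVP on the data set's geometries. In the four-atom ring we find C2-C7 with a bond order of 0.42 at the saddle point of step 1, C6-C2 with a bond order of 0.33 and C7-O5 with a bond order of 0.66. And the bond that is drawn as the carbonyl of the acid? The calculation finds C6-O5 with a bond order of 1.14. In distances, the optimised structure has lengths of 2.03 Å for C2-C7 and 2.14 Å for C6-C2 and 1.57 Å for C7-O5.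

How high does this picture stand?

At B3LYP-D3/TZVP in the gas phase, all energies are electronic energies, without zero-point or thermal corrections; a barrier counts from the side before its step, each molecule optimised on its own. Bond orders and charges are ours, at B3LYP-D3(BJ)/def2-SVP on the RGD1 data set's geometries; the energies, at B3LYP-D3/TZVP, are the set's own; it tied each saddle point to its reaction by a trained classifier and reports no path followed from any of them at a DFT level.

For this methyl shift the computed result is a barrier of 75.7 kcal/mol for step 1. Beside it we write a reaction energy of 15.2 kcal/mol for step 1.

We want to carry our labels over to the next drawing, and that needs one remark.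

An atom keeps its label through the whole chain. Among like atoms of a molecule, which one carries a label on is our convention, no finding.

In step 2 C7-H2 and C2-O5 and C6-O1 form and C2-H2 breaks. The two reactants, with labels, are `O[C:6](O)=[O:5]` and `[CH3:2][CH:7]=[O:1]`. In the aldehyde, C2 is the methyl carbon and H2 is one of the three hydrogens on it; C7 is the carbonyl carbon, doubly bonded to O1. In the acid, C6 is doubly bonded to O5 and bears the two hydroxyl groups.

Now we draw the product, `OC1(O)OCCO1`, or with labels `O[C:6]1(O)[O:1][CH2:7][CH2:2][O:5]1`. In it the former H2 sits on C7, C2 is bonded to O5, and O1 is bonded to C6. C6-O5 drops to a single bond, and C7-O1 drops to a single bond. Two molecules have become one, and one ring has closed. It is a ring of five atoms: two oxygens, two methylene carbons, and the carbon with the two hydroxyl groups.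

At the saddle point the reacting atoms form a ring of six atoms, H2 among them. Where does H2 stand between its two carbons, and how far have the two carbon-oxygen bonds come? For this hydrogen the picture has C7-H2 with a bond order of 0.67 at the saddle point of step 2 and C2-H2 with a bond order of 0.20. For the two ring-closing bonds we get C2-O5 with a bond order of 0.33 and C6-O1 with a bond order of 0.16. The two carbonyl bonds come out as C6-O5 with a bond order of 1.49 and C7-O1 with a bond order of 1.27. The geometry shows lengths of 1.20 Å for C7-H2 and 2.00 Å for C2-O5 and 2.34 Å for C6-O1 and 1.73 Å for C2-H2.

The climb here comes out as a barrier of 61.4 kcal/mol for step 2. Next to it we note a reaction energy of 5.3 kcal/mol for step 2. Read in the other direction, the ring opening has a reverse barrier of 56.1 kcal/mol for step 2.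

From the first structure to the last, by the labels: C2-C7, C7-H2, C2-O5 and C6-O1 are there at the end and were not at the start; C6-C2, C7-O5 and C2-H2 were there at the start and are not at the end.

What does the energy profile look like when the two steps are laid end to end?

We have joined these steps, which the data set holds as separate entries: one entry's product side is the next entry's reactant side, and its energies in the two entries agree within 0.05 kcal/mol. The numbers do not say that a molecule would take this road.

With the steps joined, we can mark the saddle point of step 1 lying 75.7 kcal/mol above the starting molecule. On the two measures one can apply to such a chain: the largest barrier is step 1's, 75.7 kcal/mol; the largest rise, 76.6 kcal/mol, runs from the starting molecule to step 2's saddle point: judged by electronic energy, no step of this chain is called the slowest. We write the rise on the board by itself: the largest rise of this chain, 76.6 kcal/mol, runs from the starting molecule to the saddle point of step 2. Reading along the top of the drawing, the highest point of this chain is the saddle point of step 2, 76.6 kcal/mol above the starting molecule. Standing at the two molecules in the middle and looking in both directions, from the products of step 1 it is 60.5 kcal/mol back over step 1's saddle point and 61.4 kcal/mol on over step 2's: the way back is the lower one. For the height of that saddle point, term by term: the products of step 1 lie 15.2 kcal/mol above the starting molecule; step 2's barrier is 61.4 kcal/mol; so its saddle point lies 76.6 kcal/mol above the starting molecule. And at the right edge of the board, the end of this chain lies 20.5 kcal/mol above the starting molecule.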